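`[H]/N=[C:1](\C)[C:3](=[C:8]=C)[C-:2]=[NH2+:4]`

Which of the bonds C2-C1 and C1-C3 has to be made, and which broken, in `[H]/N=[C:1](\C)[C:3](=[C:8]=C)[C-:2]=[NH2+:4]>>[H]/N=[C:1](\C)[C:2](=[C:3]=[C:8]=C)[NH2:4]`? The steps of one class all share one pattern of changing bonds between the same elements; in this step a carbon-carbon bond forms, a carbon-carbon bond breaks, a carbon-carbon single bond becomes a double bond and a carbon-nitrogen double bond becomes a single bond; the members are steps that start from one molecule, taken from a public data set and computed anew. Of a structure only the changing bonds, and which of them have an atom in common, decide on membership; 9 non-hydrogen atoms is the largest member's size.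

What is the reactant? It is one open-chain molecule. C1 bears a methyl group and an imine group whose nitrogen carries one hydrogen, and C1 is bonded to C3. C3 also bears C2 and a double bond to C8, and C8 is doubly bonded to a methylene end. C2 carries the formal negative charge and no hydrogen. It is doubly bonded to N4, which carries two hydrogens and the formal positive charge.

Which bonds change, and how? C2-C1 forms, and C1-C3 breaks. C2-N4 drops to a single bond. C2-C3 rises to a double bond. At the saddle point, three of the five labelled atoms form a ring, and the other labelled atoms lie outside it.

What is new in the product, `[H]/N=[C:1](\C)[C:2]([NH2:4])=[C:3]=[C:8]=C`? It is neutral, with no formal charges. C2 now bears C1, an amino group through N4 and a double bond to C3. C3 bears no substituent, and a chain of three cumulated double bonds runs from C2 to the methylene end.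

One level throughout, B3LYP-D3(BJ)/def2-SVP, geometries and harmonic frequencies included; 298.15 K, an ideal gas at 1 atm; in this class one molecule passes through the saddle point; each barrier is taken from the minimum at the reactant end of the path. To reach a free energy of activation the electronic barrier is corrected for zero-point energy, for thermal enthalpy and, through minus the temperature times its change, for entropy. -1.7 kcal/mol: that is the correction of this step, whose barrier is 35.4 kcal/mol in electronic energy and 33.7 kcal/mol in free energy. -1.3 kcal/mol is the median correction over 114 of the class's steps, and -2.2 kcal/mol to -0.5 kcal/mol holds four in five of them; the step told here lies inside that range. Taking 1.3 kcal/mol off the electronic barrier of each of these steps gave the one in free energy to within 0.9 kcal/mol in at least four cases in five: the margin to keep. 35.4 kcal/mol less 1.3 kcal/mol leaves 34.1 kcal/mol; computed: 33.7 kcal/mol; the gap, 0.4 kcal/mol, lies inside the margin.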